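`C/N=C1/[C@@H]2[CH2:2][C@@H:11]2[O:8]1>>C/N=C1/[C@H]([CH3:2])[C-:11]=[O+:8]1` is the first reaction, and three of its atoms carry labels. C2 is a methylene carbon in a ring. C11 is its ring neighbour, a carbon bonded to C2, to the hydrogen H11, to the oxygen O8 and to one unlabelled carbon. H11 is the one hydrogen on C11. O8 is a ring oxygen, tied by a single bond to C11 and by another to a carbon that is doubly bonded to nitrogen; that nitrogen carries a methyl group. The reactant is bicyclic: a three-membered ring of carbons shares one edge with a four-membered ring that contains the oxygen and the carbon doubly bonded to nitrogen. The nitrogen itself stands outside both rings.

What changes can be checked bond by bond. C11-H11 breaks and C11-C2 breaks, and with the second of these the ring of carbons is open. C2-H11 forms, and the methylene carbon becomes a methyl carbon. O8-C11 rises to a double bond. In the product `C/N=C1/[C@H]([CH3:2])[C-:11]=[O+:8]1` the oxygen-containing ring is still there, and C2 hangs on the unlabelled ring carbon as a methyl group. C11 is bare of hydrogen and is drawn with a negative formal charge, and O8 is drawn with a positive one. A count of the hydrogens gives seven on either side of the arrow, and the methyl group on nitrogen is untouched.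

`C[C:7]1=[CH:3][CH:1](C)[CH:10]=[N:5]1>>C[C:7](=[N+:5]=[CH-:10])/[CH:3]=[CH:1]/C` is the second reaction, and every atom of its ring carries a label. C7 is a carbon with a methyl group, double-bonded to C3 and single-bonded to the nitrogen N5. C3 is a carbon with one hydrogen, placed between C7 and C1. C1 is the saturated carbon: it has one hydrogen, one methyl group, and single bonds to C3 and to C10. C10 is a carbon with one hydrogen, double-bonded to N5. N5 is a ring nitrogen bare of hydrogen. The reactant is a single five-membered ring with one nitrogen, two double bonds and two methyl groups.

Here too the changes are read bond by bond. C1-C10 breaks, and the ring is gone. C1-C3 rises to a double bond, C7-C3 drops to a single bond, and C7-N5 rises to a double bond. The product `C[C:7](=[N+:5]=[CH-:10])/[CH:3]=[CH:1]/C` is an open chain. N5 stands between two drawn double bonds and has a positive formal charge. C10 is a chain end that keeps its hydrogen and is drawn with a negative formal charge. C3 and C1 are now the two carbons of a carbon-carbon double bond, with the methyl group of C1 at the end of the chain. Nine hydrogens are counted on either side, each on the atom that bore it at the start.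

Side by side, the drawings share several features. Each reactant is one neutral cyclic molecule with a carbon-nitrogen double bond. In each a carbon-carbon single bond of a ring breaks. Each product is drawn with a plus and a minus on neighbouring atoms, the minus on a carbon and the plus on the heteroatom beside it. The drawings also part in several places. One reactant has two fused rings with oxygen in the ring and nitrogen outside it, the other one ring with nitrogen inside it. One product is still cyclic, the other is a chain. One reaction moves a hydrogen from carbon to carbon, the other moves double bonds along a row of ring atoms and leaves its hydrogens alone. Sorted by what goes in, what moves and what comes out, in the first reaction a hydrogen is among the atoms whose bonds form or break, in the second reaction none is; both start from one molecule and end as one.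

The level is ωB97M-V/def2-TZVP on geometries from B3LYP-D3(BJ)/def2-SVP in the gas phase throughout; each barrier is counted from the minimum at the reactant end of the path. A frequency calculation at B3LYP-D3(BJ)/def2-SVP gives the zero-point and thermal terms; the temperature is 298.15 K. The first reaction's barrier in kcal/mol: electronic energy 56.2; with zero-point energy 52.6; enthalpy 52.7; free energy (harmonic, 1 atm) 52.6; free energy (low modes after Grimme, 1 M) 52.5. For the second reaction, in kcal/mol: 59.7 in electronic energy, 56.8 with zero-point energy, 57.1 as an enthalpy, 56.3 as a free energy (harmonic, 1 atm), 56.3 as a free energy (low modes after Grimme, 1 M). A move of the standard state from 1 atm to 1 M changes neither free-energy barrier: one species goes in and one saddle point comes out in each reaction. What is left of the last step once the standard state is set aside, about 0.0 in the first reaction and about +0.1 kcal/mol in the second, is the low modes' treatment after Grimme.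

Set the hydrogen shift in the bicycle against the opening of the nitrogen ring: the first reaction's barrier less the second's is -3.5 kcal/mol in electronic energy and -3.8 kcal/mol in free energy (low modes after Grimme, 1 M): the gap moves by no more than 1.0 kcal/mol. H11 goes from C11 to C2 inside one molecule: -3.6 kcal/mol is the first reaction's zero-point step; the 830 reactions from one molecule, where a hydrogen goes from carbon to carbon, have a median of -3.7, with the first tenth at -5.2 and the last at -2.7 kcal/mol: it lies between the two tenths. Where the nitrogen ring opens between C1 and C10 with every hydrogen left in place, the second reaction's zero-point step, -2.9 kcal/mol, lies between the first and the last tenth of the 5,257 reactions from one molecule with no hydrogen among the atoms whose bonds form or break: median -1.9, first and last tenth -3.3 and -0.8 kcal/mol. Put the bicycle that passes a hydrogen along beside the monocycle that opens: zero-point energy shifts the first reaction's barrier by -3.6 and the second reaction's by -2.9 kcal/mol; 0.7 kcal/mol lies between the two steps, and the lower one is the first reaction's. Counted off the drawings, the bicyclic reactant has seven bonds to hydrogen and the monocyclic one nine; above 2,500 cm-1 the first reaction has seven modes in the reactant and six at the saddle point, the second nine and nine; in both the first count equals the number of bonds to hydrogen atoms; in the first reaction one bond to hydrogen breaks, C11-H11, and one such mode is missing at the saddle point; in the second reaction none breaks and none is missing. C11-H11 is the bond to hydrogen that breaks in the bicycle, and the first reaction's zero-point step has -4.6 from the modes above 2,500 cm-1 and +1.0 kcal/mol from all other modes together, the second's -0.2 and -2.7 kcal/mol: the part of the modes above 2,500 cm-1 is the lower in the first reaction, by 4.4 kcal/mol. For the pair described here, a hydrogen shift beside a ring opening that leaves its hydrogens alone, as in 79 of 100 pairs of this kind, the reaction with a hydrogen among the atoms whose bonds form or break has the lower zero-point step. The modes above 2,500 cm-1 are the stretches of the bonds to hydrogen; in the first reaction the hydrogen whose bond breaks has no such stretch at the saddle point, and that stretch's zero-point energy comes off the barrier.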